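You have two rings in this molecule, a phenyl ring and a pyrrolidine ring, and one chain joins them. `c1(CCCC([N:2]([CH2:5][C:7]([N:9]2[C@@H:4](CC[CH2:1]2)[C:8]([NH2:6])=O)=[O:10])C)=[O:3])ccccc1` Start at the phenyl ring and walk along: a run of methylene groups leads to the carbonyl carbon bearing O3, that carbon is bonded to N2, and N2 carries a methyl group. From N2 the path passes through the methylene carbon C5 to the carbonyl carbon C7, which holds O10 and bonds to the ring nitrogen N9. Inside the pyrrolidine ring, N9 is bonded to the methylene carbon C1 and to the stereocentre C4, and C4 holds C8 of a primary carboxamide, whose nitrogen bears H6. Which bond moves? It is C7-N9. What happens here is a turn about the bond from carbon to nitrogen of a tertiary amide. Now watch the ring atoms on either side of that bond. Before the turn C1 stands on the side of O10, and after the turn C4 does. Behind both energies and geometries stands OrbMol v2 (a neural network potential).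

The forecaster took the start for the cis form of the prolyl amide, with C4 beside C5, and the end for the usual trans form. It judged the end the lower of the two, reasoning that the turn relieved the crowding between C5 and C4 with its carboxamide and brought O10 within reach of H6. It also noted that the flexible chain of the start could still offer O3 to H6, which kept the expected gain modest. For the barrier it looked mainly to the lost donation from the nitrogen lone pair into the carbonyl, a loss it thought cheaper in an isolated molecule. It then allowed some relief at the transition state, where N9 pyramidalised and its lone pair could accept a hydrogen bond from H6, and it set any hydrogen bond to O3 at the start against that relief. Finally it reasoned that C7-N9 gave up its double bond character at the saddle point and stretched.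

What did the calculation find? The potential mimics ωB97M-V with def2-TZVPD. Take the energies first. The scale is gas-phase electronic energy, from the starting form. The step crosses a barrier of 16.3 kcal/mol. The barrier rests on a single initial conformer. The guess for the barrier, 16.5 kcal/mol, lay 0.2 kcal/mol too high. The step ends 1.3 kcal/mol above its start, and you then face a barrier of 15.0 kcal/mol for the way back. On end minus start the forecaster gave -2.0 kcal/mol, which is 3.3 kcal/mol too low.

What happens to the moving bond? C7-N9 stands at 1.43 Å at the saddle, against 1.35 Å before the turn and 1.35 Å after the turn. On the axis at the transition state the forecaster named 1.44 Å, which is 0.01 Å too long. C7-O10 goes from 1.23 Å through 1.20 Å at the saddle to 1.23 Å. The angle sum at N9 is 360° before the turn, about 335° at the saddle point and 360° after the turn.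

Where do the ring carbons travel? The dihedral angle O10-C7-N9-C1 is about 0° before the turn, 68° at the saddle and about 175° after the turn. At the saddle point the dihedral angle O10-C7-N9-C4 comes to -55°; it is about -175° before the turn and about 5° after the turn. At the transition state C1 and C4 straddle the carbonyl plane and lean toward O10.

And what of H6, the atom the forecaster followed? H6···O10 goes from 5.2 Å through 3.5 Å at the transition state to 2.0 Å. At the transition state the distance H6···O3 comes to 2.0 Å; it is 2.0 Å before the turn and 3.9 Å after the turn.

Does anything else move? The group joined through C5-C7 turns as well. The torsion angle N2-C5-C7-O10 is about 90° before the turn, 16° at the saddle and about 10° after the turn. A turn about C4-C8 comes with the motion. One further route remains for you to keep in mind. Just one of the two ways over the top was calculated.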